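`C/[N+:9]([CH2-:3])=[CH:1]/[C:6](C)=O.CS[C:7]#[CH:2]>>CS[C:7]1=[CH:2][CH2:3][N:9](C)[C@@H:1]1[C:6](C)=O`

`C/[N+:9]([CH2-:3])=[CH:1]/[C:6](C)=O.OC[C:7]#[CH:2]>>C[N:9]1[CH2:3][CH:2]=[C:7](CO)[C@@H:1]1[C:6](C)=O`

Taken from left to right as drawn, the one reaction is a 1,3-dipolar cycloaddition of an azomethine ylide to an alkyne and so is the other.

The methylthio member and the hydroxymethyl member start from the same azomethine ylide: a methyl group and a formal plus charge on N9, a formal minus charge on the methylene end C3, and an acetyl group on C1. Beside it on the left-hand side stands a terminal alkyne, with hydrogen on C2 and the varied group on C7. The right-hand side of each reaction holds one molecule with a five-membered ring containing one nitrogen. Its ring atoms, in order, are N9, C1, C7, C2 and C3. In both reactions the new bonds are C1-C7 and C3-C2. Gone on the right are the triple bond between C7 and C2, which stands there as a double bond, the double bond from N9 to C1, which stands there as a single bond, and the formal charges on N9 and C3. One group differs: the methylthio member has a methylthio group where the hydroxymethyl member has a hydroxymethyl group. On both sides that group sits on C7, an atom whose bonds change. Sulfur is the atom attached to C7 in the methylthio member, and a methylene carbon in the hydroxymethyl member. The methyl group on sulfur and the hydroxyl group on that methylene carbon stand one bond away from the attached atom.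

Right-hand side less left-hand side, taken between the separate, relaxed molecules of the two sides: that is either member's reaction energy; what is compared throughout is the electronic reaction energy at B3LYP-D3(BJ)/def2-SVP; which member has the lower, that is the more negative, reaction energy is said only for differences above 1.0 kcal/mol; reactants and products keep their gas-phase structures, and the solvent model is applied to these in a single-point calculation.

In the gas phase, -71.6 kcal/mol is computed as the reaction energy of the methylthio member, -74.8 kcal/mol as that of the hydroxymethyl member; the difference comes to 3.2 kcal/mol, and the lower value belongs to the hydroxymethyl member.

Taken in a conductor-like polarizable continuum model of acetonitrile, the reaction energy is -64.9 kcal/mol in the methylthio member's case and -67.4 kcal/mol in the hydroxymethyl member's: the hydroxymethyl member is lower in reaction energy by 2.5 kcal/mol.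

Subtracting the methylthio member's reaction energy from the hydroxymethyl member's gives the energy of a formal exchange: the hydroxymethyl member's reaction forwards, the methylthio member's backwards.

The methylthio member's reaction energy shifts by +6.7 kcal/mol between the gas phase and the conductor-like model of acetonitrile; the hydroxymethyl member's shifts by +7.4 kcal/mol; with its sign, the difference is -3.2 kcal/mol before and -2.5 kcal/mol after the change, 0.7 kcal/mol apart.

For 545 pairs from 374 reactions of the class, by size, reaction energies shift by 4.2 kcal/mol in the median and differences change by 0.8 kcal/mol; eight in ten differences change by no more than 1.5 kcal/mol; ranking is possible in the gas phase for 468 pairs: in the conductor-like model of acetonitrile the ranking comes out the same in 444, opposite in none, too close to call in 24; this pair is part of that count.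

If the pair is a new one of this class, take the difference as it stands in the gas phase and use that value in the conductor-like model of acetonitrile: eight pairs out of ten stay within 1.5 kcal/mol; the lower member stays the lower in 444 of 468 pairs that can be ranked; single reaction energies are shifted at least twice as much, 4.2 kcal/mol against 0.8 kcal/mol in the median; agreement between the two settings is counted; the accuracy of the continuum model is a separate matter.

The rule, applied to this pair, misses by 0.7 kcal/mol, within the 1.5 kcal/mol allowed; in the gas phase as in the conductor-like model of acetonitrile, the lower reaction energy belongs to the hydroxymethyl member.

How often such an estimate holds was counted on some computed cases of the class; for further cases it may hold less often.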